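A: Take `Cc1ccc([C@@H:4]([CH2:3][CH:9]=[CH2:2])[CH:1]=[CH2:7])cc1>>Cc1ccc(/[CH:4]=[CH:1]/[CH2:7][CH2:2][CH:9]=[CH2:3])cc1`. On the left, C4 carries a hydrogen, an aryl ring with a methyl group on the ring carbon opposite C4, a vinyl group made of C1 and C7, and an allyl chain that runs from C3 through C9 to C2.

B: So C4 is the one carbon that bears the ring and both unsaturated arms. Which atoms have to meet?

A: The two methylene ends, C2 and C7, each at the far end of its arm. C2-C7 forms and C3-C4 breaks. C9-C3 rises to a double bond, and so does C4-C1. C2-C9 drops to a single bond, and C1-C7 does the same.

B: And on the right?

A: The aryl ring stands on C4, now a member of a double bond, and a chain of carbons ends in the double bond between C9 and C3.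

B: What do you call the step?

A: The step drawn here, read from left to right, is a Cope rearrangement.

B: What shape has the saddle point?

A: There the reacting atoms form a ring of six atoms, a chair.

B: Where do the structures come from?

A: The saddle point and the minima on both sides were optimised at B3LYP-D3(BJ)/def2-SVP. Every other level here is a single point on those structures.

B: Then two questions are open. How high is the barrier at the level of the optimisation, and how far does that number differ at the other levels?

A: Here the level is B3LYP-D3(BJ)/def2-SVP in the gas phase, energies are told in electronic energy and a barrier is measured from the reactant at its lowest located minimum, save where something else is named. The calculation has a barrier that comes to 28.0 kcal/mol above the reactant at its lowest located minimum, in electronic energy at B3LYP-D3(BJ)/def2-SVP in the gas phase. The two ends of the path are separated by a -5.8 kcal/mol reaction energy between the reactant and the product, each at its lowest located minimum, in electronic energy at B3LYP-D3(BJ)/def2-SVP in the gas phase.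

B: Now the larger basis set, with the functional kept. What comes out at B3LYP-D3(BJ)/def2-TZVP?

A: The saddle point stands at a barrier that comes to 28.2 kcal/mol above the reactant at its lowest located minimum, in electronic energy at B3LYP-D3(BJ)/def2-TZVP//B3LYP-D3(BJ)/def2-SVP in the gas phase. For the two ends there is a -5.0 kcal/mol reaction energy between the reactant and the product, each at its lowest located minimum, in electronic energy at B3LYP-D3(BJ)/def2-TZVP//B3LYP-D3(BJ)/def2-SVP in the gas phase. From B3LYP-D3(BJ)/def2-SVP to B3LYP-D3(BJ)/def2-TZVP//B3LYP-D3(BJ)/def2-SVP the barrier, counted from the reactant at its lowest located minimum, moves by 0.2 kcal/mol: the two values count as about the same; both barriers are in electronic energy in the gas phase.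

B: Next functional, on that same basis set. What about PBE0-D3(BJ)/def2-TZVP?

A: Here the step has a barrier that comes to 29.7 kcal/mol above the reactant at its lowest located minimum, in electronic energy at PBE0-D3(BJ)/def2-TZVP//B3LYP-D3(BJ)/def2-SVP in the gas phase. Its ends differ by a -5.3 kcal/mol reaction energy between the reactant and the product, each at its lowest located minimum, in electronic energy at PBE0-D3(BJ)/def2-TZVP//B3LYP-D3(BJ)/def2-SVP in the gas phase. From B3LYP-D3(BJ)/def2-SVP to PBE0-D3(BJ)/def2-TZVP//B3LYP-D3(BJ)/def2-SVP the barrier, counted from the reactant at its lowest located minimum, rises by 1.7 kcal/mol; both barriers are in electronic energy in the gas phase.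

B: And the remaining one, ωB97M-V/def2-TZVP?

A: That single point yields a barrier that comes to 35.6 kcal/mol above the reactant at its lowest located minimum, in electronic energy at ωB97M-V/def2-TZVP//B3LYP-D3(BJ)/def2-SVP in the gas phase. Between the ends it yields a -3.3 kcal/mol reaction energy between the reactant and the product, each at its lowest located minimum, in electronic energy at ωB97M-V/def2-TZVP//B3LYP-D3(BJ)/def2-SVP in the gas phase. From B3LYP-D3(BJ)/def2-SVP to ωB97M-V/def2-TZVP//B3LYP-D3(BJ)/def2-SVP the barrier, counted from the reactant at its lowest located minimum, rises by 7.6 kcal/mol; both barriers are in electronic energy in the gas phase.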